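The forecaster could see the drawing of the reaction and which bonds change, and it could see no number of the calculation, neither an energy nor a length. The drawing is `CC[N:7]=[N+:5]=[N-:6].C[C:9](C)=[CH:8]OC(F)(F)F>>CC[N:7]1[N:5]=[N:6][C@@H:8](OC(F)(F)F)[C:9]1(C)C`. As drawn, from left to right, this step is a 1,3-dipolar cycloaddition of an azide to an alkene. Partner A is `CC[N:7]=[N+:5]=[N-:6]`, which bears N5, N6 and N7, and partner B is `C[C:9](C)=[CH:8]OC(F)(F)F`, which bears C8 and C9. N7 carries the ethyl group and N5 stands between N7 and N6. C9 carries two methyl groups, while C8 carries one hydrogen and the trifluoromethoxy group. Two bonds form, N7-C9 and N6-C8, and C9-C8 and N5-N7 each drop to a single bond. The product as drawn holds a five-membered ring of three nitrogens and two carbons.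

The forecaster reasoned that the ether oxygen would push electron density onto C9, which would make C9 the nucleophilic end of the alkene. It judged N6 to be the electrophilic site of the azide and N7 to be the more nucleophilic end. The forecaster concluded that joining N7 to C9 and N6 to C8 would pair donor with donor and acceptor with acceptor. That pairing should give weaker frontier-orbital overlap than the other orientation would. The trifluoromethyl group was thought to dampen the donating power of the oxygen and to make the alkene a poorer partner overall. The forecaster expected a barrier above that of a matched pairing. It also expected the two forming bonds to be unequal. The forecaster reasoned that N6-C8 would be the shorter, because the terminal nitrogen would be small and have nothing in its way. N7-C9 should be the longer, stretched by the ethyl group on N7 pressing against the two methyl groups on C9. The forecaster judged the transition state to be central, with both bonds still long and the ring only partly closed.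

Next comes the calculation. Here the level is ωB97M-V/def2-TZVP//B3LYP-D3(BJ)/def2-SVP in the gas phase, energies are told in electronic energy and a barrier is measured from the separated molecules, save where something else is named. A first figure for the climb is a 16.7 kcal/mol barrier at B3LYP-D3(BJ)/def2-SVP in the gas phase, in electronic energy, above the separated molecules. The cost of that climb can be split by molecule. The 22.8 kcal/mol of electronic energy to distort partner A, the 11.3 kcal/mol of electronic energy to distort partner B and the electronic interaction energy of -17.4 kcal/mol between them add up to the barrier of 16.7 kcal/mol in electronic energy above the separated molecules at B3LYP-D3(BJ)/def2-SVP in the gas phase. The electronic distortion energy of partner A at B3LYP-D3(BJ)/def2-SVP in the gas phase, 22.8 kcal/mol, is larger than that of partner B, 11.3 kcal/mol. The second figure for the climb is a 22.8 kcal/mol barrier at ωB97M-V/def2-TZVP//B3LYP-D3(BJ)/def2-SVP in the gas phase, in electronic energy, above the separated molecules. The blind forecast of 24.0 kcal/mol for the barrier in electronic energy above the separated molecules at ωB97M-V/def2-TZVP//B3LYP-D3(BJ)/def2-SVP in the gas phase came out 1.2 kcal/mol too high, which counts as a hit. The step as a whole comes with a reaction energy of -30.5 kcal/mol at ωB97M-V/def2-TZVP//B3LYP-D3(BJ)/def2-SVP in the gas phase, in electronic energy, between the separate, relaxed molecules of the two sides.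

Now the geometry of the saddle point, which has a single imaginary frequency of 418i cm-1. The bond from the ethyl-bearing nitrogen to the dimethyl carbon comes out in the optimised structure as N7-C9 at 2.17 Å at the transition state. The forecast of 2.35 Å for N7-C9 came out 0.18 Å too long. Turning to the terminal nitrogen, the optimised structure has N6-C8 at 2.12 Å. The forecast of 2.15 Å for N6-C8 came out 0.03 Å too long, which counts as a hit. N6-C8 at the transition state, 2.12 Å, is shorter than N7-C9, 2.17 Å. For scale, the same two bonds come to N7-C9 at 1.47 Å at the product end of the path and N6-C8 at 1.47 Å.

How far have the bonds come at the top of the climb? Charges are IAO charges and bond orders are Wiberg bond orders in the IAO basis, at B3LYP-D3(BJ)/def2-SVP. The new bonds stand at an N7-C9 bond order of 0.30 at the transition state and an N6-C8 bond order of 0.37. On the side of the old bonds, the calculation has a C9-C8 bond order of 1.46 and an N5-N6 bond order of 2.05. N7-C9 stands at 32% of its change in bond order. N6-C8 stands at 36% of its change in bond order. N6-C8 and N7-C9 are about equally far along at the transition state. The measure for this pairing of the two bonds is a synchronicity of 0.94 at the transition state. In the motion across the saddle point, N6-C8 makes up 60% of the stretching of the two forming bonds in the imaginary mode. Along the path the bonds change in one stage. On average the two forming bonds stand at 34% of their change in bond order at the transition state. The blind forecast that the transition state would be central does not hold: the saddle point is early.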